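Question: which bonds change between which named atoms in the step `[CH3:4][OH:3].C[C:7](CC(F)(F)F)=[O:9]>>[CH2:4]=[O:3].C[C@@H:7](CC(F)(F)F)[OH:9]`, and where does the shift of its barrier stand within its class?

The step drawn here, read from left to right, is an uncatalysed transfer of two hydrogens from an alcohol to a carbonyl group.

In the alcohol, methanol, `[CH3:4][OH:3]`, C4 carries three hydrogens, H4 among them, and O3 carries H3. In the ketone, `C[C:7](=[O:9])CC(F)(F)F`, the carbonyl carbon C7 is double-bonded to O9 and holds no hydrogen; its two carbon neighbours are a methyl group and a methylene group, and that methylene group bears the trifluoromethyl group. H4 passes from C4 to C7: the C4-H4 bond breaks and the H4-C7 bond forms. H3 passes from O3 to O9: the O3-H3 bond breaks and the H3-O9 bond forms. The C4-O3 bond rises to a double bond. This side of the step gives formaldehyde, `C=O`. The C7-O9 bond drops to a single bond. In the other product, `C[C@H:7]([OH:9])CC(F)(F)F`, C7 carries four different groups, and the drawing gives this centre one configuration.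

Barriers are heights above the separated molecules; no structure was relaxed in a solvent model: each such model acts on the gas-phase geometries as they are; every barrier here is an electronic energy at B3LYP-D3(BJ)/def2-SVP. The barrier of this step is 22.6 kcal/mol in the gas phase, 24.1 kcal/mol in a conductor-like polarizable continuum model of toluene; that makes a shift of +1.5 kcal/mol. Among the steps counted for the class, 249 in all, the median shift of the barrier is +1.4 kcal/mol; eight of ten lie between +1.0 kcal/mol and +1.7 kcal/mol; this step belongs to those counted and lies within that span. If a further step of this class is in question, the barrier in the gas phase plus 1.4 kcal/mol serves as the estimate of the one in the conductor-like model of toluene; that estimate has a margin of 0.4 kcal/mol (so far does the span reach from its median); no error of a continuum model is in that margin, only the spread of the shift. With this step's own numbers the rule reads 22.6 kcal/mol plus 1.4 kcal/mol, or 24.0 kcal/mol; the calculation in the conductor-like model of toluene gives 24.1 kcal/mol; the gap, 0.1 kcal/mol, lies inside the margin; the barrier in the gas phase, left as it is, lies 1.5 kcal/mol from the value computed in the conductor-like model of toluene. B3LYP-D3(BJ)/def2-SVP puts this step's gas-phase barrier too low: on the same geometries ωB97M-V/def2-TZVP gives 32.1 kcal/mol.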